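The question is how high the barrier stands in the step `O=[C:1]1[C@@H:9]2[CH:11]=[CH:7][C@:8](C(F)(F)F)([O:10]1)[CH:5]=[C:3]2CO>>O=[C:1]=[O:10].OC[c:3]1[cH:9][cH:11][cH:7][c:8](C(F)(F)F)[cH:5]1` of the hydroxymethyl member and its three relatives as the group on C3 is varied, and which other quantities can be set beside it.

In `O=[C:1]1[O:10][C@@:8]2(C(F)(F)F)[CH:7]=[CH:11][C@@H:9]1[C:3](CO)=[CH:5]2` the bridgehead C8 carries a trifluoromethyl group and the ring oxygen O10. The other bridgehead, C9, carries a hydrogen and the carbonyl carbon C1. C3 is bonded directly to C9, is doubly bonded to C5, and reaches C8 through C5. C11 and C7 are joined by a second double bond on the other side of the ring. The carbons C3, C5, C8, C7, C11 and C9 make up that ring, and C1 with O10 bridges it.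

Two bonds break in every member: C9-C1 and C8-O10. C1 and O10 leave as carbon dioxide, and the ring remains as a benzene ring.

Only the group on C3 differs. The hydroxymethyl group joins C3 through a carbon that bears a hydroxyl. The methylthio group in `CS[C:3]1=[CH:5][C@@:8]2(C(F)(F)F)[CH:7]=[CH:11][C@@H:9]1[C:1](=O)[O:10]2` joins it through sulfur. The trifluoromethyl member `O=[C:1]1[O:10][C@@:8]2(C(F)(F)F)[CH:7]=[CH:11][C@@H:9]1[C:3](C(F)(F)F)=[CH:5]2` carries the same group on C3 as on C8, and the methyl member is `CC1=C[C@@]2(C(F)(F)F)C=C[C@@H]1C(=O)O2`. Three of the groups are thus attached through carbon and one through sulfur.

The forecaster reasoned that C9 would take on electron-poor and partly radical allylic character as C9-C1 stretched, shared with C3 and C5. It reasoned that a group on C3 able to donate electrons would lower the barrier, and that a strongly withdrawing group would raise it. The forecaster expected that the methylthio member would have the lowest barrier, with a sulfur lone pair feeding that fragment and sulfur steadying a radical centre. The forecaster judged that the methyl member would come next as a weaker donor. The forecaster thought that the hydroxymethyl member would stand above methyl, because its oxygen would draw electrons away and its hydroxyl could steady the reactant by reaching the lactone carbonyl. The forecaster expected that the trifluoromethyl member would carry the highest barrier, because that group would destabilise the electron-poor fragment.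

Now the energies: unless something else is named, an energy here is an electronic energy at ωB97M-V/def2-TZVP on geometries from B3LYP-D3(BJ)/def2-SVP in the gas phase, and a barrier is counted from the minimum at the reactant end of the path. The blind forecast that the barriers would rise in the order the methylthio member, the methyl member, the hydroxymethyl member and the trifluoromethyl member holds as far as the calculation tells them apart: in rising order of the barrier in electronic energy above the minimum at the reactant end of the path at ωB97M-V/def2-TZVP//B3LYP-D3(BJ)/def2-SVP in the gas phase: the hydroxymethyl member, 20.2 kcal/mol, and the methylthio member, 20.2 kcal/mol, and the methyl member, 20.3 kcal/mol, about the same; the trifluoromethyl member, 22.0 kcal/mol. The calculation leaves a range of 1.8 kcal/mol between the lowest and the highest value of the barrier in electronic energy above the minimum at the reactant end of the path at ωB97M-V/def2-TZVP//B3LYP-D3(BJ)/def2-SVP in the gas phase in the series.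

What of the reaction energy? In rising order of the reaction energy in electronic energy between the minima at the two ends of the path at ωB97M-V/def2-TZVP//B3LYP-D3(BJ)/def2-SVP in the gas phase: the trifluoromethyl member, -49.3 kcal/mol, and the hydroxymethyl member, -48.7 kcal/mol, about the same; the methyl member, -47.3 kcal/mol, and the methylthio member, -46.5 kcal/mol, about the same.

Next comes the geometry of the saddle point. The two breaking bonds stand at 1.74 Å for C9-C1 and 1.92 Å for C8-O10 at the transition state of the hydroxymethyl member. In the methylthio member they stand at 1.72 Å for C9-C1 and 1.94 Å for C8-O10 at the transition state of the methylthio member. The trifluoromethyl member has 1.77 Å for C9-C1 and 1.91 Å for C8-O10 at the transition state of the trifluoromethyl member, and the methyl member has 1.74 Å for C9-C1 and 1.93 Å for C8-O10 at the transition state of the methyl member.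

Bond orders come next, and bond orders are Wiberg bond orders in the IAO basis, at B3LYP-D3(BJ)/def2-SVP. C9-C1 has made 27% of its change in bond order at the transition state of the hydroxymethyl member, and C8-O10 has made 50% of its change in bond order. C9-C1 has made 25% of its change in bond order at the transition state of the methylthio member, and C8-O10 has made 52% of its change in bond order. C9-C1 has made 31% of its change in bond order at the transition state of the trifluoromethyl member, and C8-O10 has made 50% of its change in bond order. C9-C1 has made 27% of its change in bond order at the transition state of the methyl member, and C8-O10 has made 51% of its change in bond order. At the transition state of the trifluoromethyl member, C8-O10 is further along than C9-C1. At the transition state of the methylthio member, C9-C1 is less advanced than C8-O10.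

Where does each saddle point lie on the path? The transition state of the hydroxymethyl member is early; the transition state of the methylthio member is early; the transition state of the methyl member is early. The transition state of the trifluoromethyl member is central.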